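Two bonds have to be made and one broken in `N#Cc1cccc([C:9]#[CH:4])c1.C[S:3][OH:1]>>C[S@:3]([C:9](c1cccc(C#N)c1)=[CH2:4])=[O:1]`: C4-H1 and C9-S3 form, and O1-H1 breaks. As drawn, from left to right, this step is a syn addition of a sulfenic acid to an alkyne over five centres, giving the vinyl sulfoxide. The alkyne, `[CH:4]#[C:9]c1cccc(C#N)c1`, is a benzene ring with two groups meta to each other, a cyano group and an ethynyl group. Within the ethynyl group, C9 is the carbon joined to the ring, and C4 is the terminal carbon, which carries one hydrogen of its own. C4-C9 is drawn triple on this side. The sulfenic acid, `C[S:3][OH:1]`, has S3 bonded to a methyl group and to O1, and O1 carries H1. The sulfur-oxygen bond is drawn single here. The product is a single molecule, the vinyl sulfoxide `[CH2:4]=[C:9](c1cccc(C#N)c1)[S@@:3](C)=[O:1]`. In it, C4 is a methylene end with two hydrogens, the former H1 and its own. C9 is bonded to the ring, to S3 and to C4, and C4-C9 is drawn double. S3 is bonded to the methyl group, to C9 and to O1, and the sulfur-oxygen bond is drawn double. O1 carries no hydrogen on this side. The drawing gives S3 a defined configuration. A reaction energy is the difference between the separate, relaxed molecules of the two sides; only the level of the energy changes: the geometries are those of B3LYP-D3(BJ)/def2-SVP; all energies are electronic energies in the gas phase. At B3LYP-D3(BJ)/def2-SVP this step's reaction energy is -26.7 kcal/mol; at ωB97M-V/def2-TZVP it is -31.3 kcal/mol: a shift of -4.6 kcal/mol. Over 289 counted steps of this class, the median shift is -4.4 kcal/mol and eight of ten fall between -5.1 kcal/mol and -2.8 kcal/mol; this step is among those counted and lies inside that span. As to a further step of the class, take 4.4 kcal/mol off its reaction energy at B3LYP-D3(BJ)/def2-SVP to estimate the one at ωB97M-V/def2-TZVP, usually to within 1.6 kcal/mol, that span's farthest reach from its median; what the margin covers is the shift's spread among the counted steps, not the error of either level. Worked on this step, -26.7 kcal/mol less 4.4 kcal/mol makes -31.1 kcal/mol; the value computed at ωB97M-V/def2-TZVP is -31.3 kcal/mol, a gap of 0.2 kcal/mol, inside the margin.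

How often such an estimate holds was counted on some computed cases of the class; for further cases it may hold less often.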